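Begin with what the forecaster could see and what it could not. It had the structures, the bonds that change, the level and the medium, and it had no number of the calculation. You start from the same place, with the step as drawn: `[N-:3]=[N+:2]=[O:9].COc1cccc(C[C:5]#[CH:8])c1>>COc1cccc(C[c:5]2[n:3][n:2][o:9][cH:8]2)c1`.

The step drawn here, read from left to right, is a 1,3-dipolar cycloaddition of nitrous oxide to an alkyne. Partner A is `[N-:3]=[N+:2]=[O:9]`, which bears N2, N3 and O9, and partner B is `[CH:8]#[C:5]Cc1cccc(OC)c1`, which bears C5 and C8.

Read the drawing with me. In partner A the three atoms stand in a chain, with O9 at one end, N2 in the middle and N3 at the other end. Partner B carries its triple bond between C5 and C8. C8 bears a hydrogen, and C5 bears a methylene group that leads to a benzene ring with a methoxy group on it. What must happen? O9-C8 forms and N3-C5 forms, and the drawn product has a ring of five atoms: C5, N3, N2, O9 and C8. What can you not read off the drawing? You cannot read how high the climb is, how long those two new contacts are at the top, or what the transition state looks like. Those questions were the forecaster's to reason out.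

Start with the height. The forecaster judged partner A a very stable, linear molecule and a poor dipole. It reasoned that partner B would be unactivated, with its methoxy group too remote to act strongly on the triple bond. It concluded that this pair should face a hard climb.

Next, the two contacts. The forecaster reasoned that the nitrogen end should be the more nucleophilic one (probably a mistake, since in nitrous oxide that is the oxygen end) and should reach the internal carbon C5 first. It expected the oxygen end to be a reluctant bond former that would trail at C8. N3-C5 should then be the shorter distance at the top, and O9-C8 should stay clearly the longer one.

And the look of the transition state? The forecaster argued that so inert a dipole would need real bending and real stretching of the triple bond before the crest, so the transition state should not be early. It also reasoned that the strongly exothermic ring closure should keep the transition state from being late. It concluded that the transition state would be central.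

Now to the calculation, energies first. The level is ωB97M-V/def2-TZVP//B3LYP-D3(BJ)/def2-SVP in the gas phase, the energies are given in electronic energy and a barrier is counted from the separated molecules, unless something else is named. What does it cost to bring the two partners into their shapes at the transition state? The electronic distortion energy of partner A at B3LYP-D3(BJ)/def2-SVP in the gas phase, 30.3 kcal/mol, is larger than that of partner B, 9.4 kcal/mol. What do they win back once they meet? The calculation has an electronic interaction energy of -16.1 kcal/mol between the two distorted partners at the transition state at B3LYP-D3(BJ)/def2-SVP in the gas phase. The 30.3 kcal/mol of electronic energy to distort partner A, the 9.4 kcal/mol of electronic energy to distort partner B and the electronic interaction energy of -16.1 kcal/mol between them add up to the barrier of 23.6 kcal/mol in electronic energy above the separated molecules at B3LYP-D3(BJ)/def2-SVP in the gas phase.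

And the reference figure for the climb? The calculation arrives at a 28.8 kcal/mol barrier in electronic energy above the separated molecules at ωB97M-V/def2-TZVP//B3LYP-D3(BJ)/def2-SVP in the gas phase. The blind forecast of 31.0 kcal/mol for the barrier in electronic energy above the separated molecules at ωB97M-V/def2-TZVP//B3LYP-D3(BJ)/def2-SVP in the gas phase proved 2.2 kcal/mol too high. Over the whole step, the energy change comes to a reaction energy of -45.6 kcal/mol in electronic energy between the separate, relaxed molecules of the two sides at ωB97M-V/def2-TZVP//B3LYP-D3(BJ)/def2-SVP in the gas phase.

Turn to the geometry, and take the nitrogen end to begin with. The optimised structure has an N3-C5 distance of 2.05 Å at the transition state. The forecast of 2.05 Å for N3-C5 proved exactly right, which counts as a hit. On the oxygen side you find an O9-C8 distance of 2.12 Å. The forecast of 2.30 Å for O9-C8 proved 0.18 Å too long. For scale, the finished ring has an N3-C5 distance of 1.38 Å at the product end of the path and an O9-C8 distance of 1.33 Å.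

You need a measure for the next questions: the bond orders are of Wiberg's kind, in the IAO basis and the charges are IAO charges, at B3LYP-D3(BJ)/def2-SVP. Which way does charge move? The gap from the HOMO of partner B to the LUMO of partner A at B3LYP-D3(BJ)/def2-SVP, 5.5 eV, is smaller than the gap from the HOMO of partner A to the LUMO of partner B at B3LYP-D3(BJ)/def2-SVP, 9.2 eV, and in the computed structure partner B has given up 0.10 e of charge at the transition state, while partner A has taken up 0.10 e of charge at the transition state.

What about the bonds themselves? The bond order of N3-C5 at the transition state, 0.36, is larger than that of O9-C8, 0.29. Inside the partners you find O9-N2 with a bond order of 1.43 at the transition state, N2-N3 with a bond order of 2.13 and C8-C5 with a bond order of 2.48. How far has each new bond come? N3-C5 stands at 30% of its change in bond order, and O9-C8 stands at 25% of its change in bond order. The two forming bonds have made 27% of their change in bond order on average, and along the path the bonds change in one stage.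

The blind forecast that the transition state would be central does not hold: the transition state is early.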